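At the reactant end of the path stand the two partners. One is the azide `Clc1ccc([N:8]=[N+:9]=[N-:7])cc1`, whose chain of three nitrogens runs N8, N9, N7, with N8 bonded to the ring that carries the chlorine and N7 at the open end of the chain. The other is `Fc1cc(F)cc([C:2]#[N:6])c1`, in which C2 stands on a ring with two fluorines and is joined to N6 by a triple bond.

The whole step is drawn as `Clc1ccc([N:8]=[N+:9]=[N-:7])cc1.Fc1cc(F)cc([C:2]#[N:6])c1>>Fc1cc(F)cc(-[c:2]2[n:8](-c3ccc(Cl)cc3)[n:9][n:7][n:6]2)c1`. As drawn, from left to right, this step is a 1,3-dipolar cycloaddition of an organic azide to a cyano group.

Two bonds form as drawn. N8-C2 ties the nitrogen that bears the ring to the carbon of the cyano group, and N7-N6 ties the open end of the azide to the cyano nitrogen. The product `Fc1cc(F)cc(-[c:2]2[n:6][n:7][n:9][n:8]2-c2ccc(Cl)cc2)c1` holds a five-membered ring of four nitrogens and one carbon. Its ring atoms run C2, N8, N9, N7, N6. N8 keeps the ring with the chlorine, and C2 keeps the ring with the two fluorines. Neither C2-N6 nor N9-N7 breaks; both become sides of the new ring.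

To follow this step in energy, a convention comes in: unless something else is named, barriers are counted from the complex of the two partners and given in electronic energy, in the gas phase, at B3LYP-D3(BJ)/def2-SVP. For the bonds, by bond order is meant the Wiberg bond order in the IAO basis. The path runs in one stage.

How high is the barrier to this step? The climb comes out as a barrier of 31.0 kcal/mol at B3LYP-D3(BJ)/def2-SVP in the gas phase, in electronic energy, above the complex of the two partners. Beside it stands a barrier of 33.4 kcal/mol at ωB97M-V/def2-TZVP//B3LYP-D3(BJ)/def2-SVP in the gas phase, in electronic energy, above the complex of the two partners.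

Where on the path does the summit lie? In the calculation, the transition state is reached at 43% of the stretch of the path in which the bonds change.

How far have the bond changes come at that summit? Judged by how far the bond changes have come at the transition state, 32% on average (under 40% early, over 60% late), the transition state is early; the per cent of the stretch says where it lies on the way, which is another measure.

What do the two new bonds look like beyond the summit? The atoms to watch are N8 and C2, N7 and N6, and the point at 50% of the stretch of the path in which the bonds change has an electronic energy at B3LYP-D3(BJ)/def2-SVP in the gas phase of 30.1 kcal/mol above the complex of the two partners, with 1.86 Å for N8-C2 (bond order 0.50), 1.96 Å for N7-N6 (0.51).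

What do the same atoms show further down the path? Looking again at N8-C2 and N7-N6, the point at 98% of that stretch has an energy of -9.4 kcal/mol, with 1.41 Å for N8-C2 (bond order 1.16), 1.41 Å for N7-N6 (1.21).

From the point at 98% of that stretch the energy has 9.2 kcal/mol yet to fall to the minimum at the product end of the path. The step as a whole has a -18.6 kcal/mol reaction energy at B3LYP-D3(BJ)/def2-SVP in the gas phase, in electronic energy, between the minima at the two ends of the path.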